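At the reactant end of the path, before any bond has started to change, two separate molecules are present. One is the diazo compound `COC(=O)[CH:4]=[N+:8]=[N-:1]`, the other the alkyne `C[C:2]#[C:7]c1ncco1`. Written with labels on the reacting atoms, the reaction is `COC(=O)[CH:4]=[N+:8]=[N-:1].C[C:2]#[C:7]c1ncco1>>COC(=O)[C@@H:4]1[N:8]=[N:1][C:2](C)=[C:7]1c1ncco1`. As drawn, from left to right, this step is a 1,3-dipolar cycloaddition of a diazo compound to an alkyne.

In the diazo compound the three reacting atoms run in a chain: C4, N8, N1. C4 carries one hydrogen and a methyl ester group, attached through the carbonyl carbon of the ester. N8 is the central nitrogen, with a formal positive charge, and N1 is the terminal nitrogen, with a formal negative charge. As drawn, a double bond joins C4 to N8 and another joins N8 to N1. The alkyne supplies C2 and C7, linked by a triple bond. C2 carries a methyl group. C7 carries an oxazole ring, attached through the ring carbon that lies between the ring nitrogen and the ring oxygen. Neither alkyne carbon bears a hydrogen.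

As drawn, the ends of the chain meet the ends of the triple bond in one pairing: C4 with the oxazole-bearing carbon C7, and N1 with the methyl-bearing carbon C2. Two bonds form in this step, C4-C7 and N1-C2, and none of the drawn bonds breaks. C4-N8 drops to a single bond, and C7-C2 drops to a double bond. N8 and N1 are joined by a double bond on both sides of the drawing, and their formal charges are absent from the product. The product thus holds a ring closed through C4, N8, N1, C2 and C7. In that ring C4 is a saturated stereocentre carrying its hydrogen and the ester group, and it is bonded to C7, which still carries the oxazole ring. At the saddle point the reacting atoms form a ring of five atoms, and the carbonyl group on C4 is s-trans, its oxygen on the side of its bond to C4 away from the double bond C4-N8.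

A bond's progress is the share made of its change in Wiberg bond order from end to end of the path; the energies, electronic, in the gas phase, at B3LYP-D3(BJ)/def2-SVP, count from the complex of the two partners. 24.4 kcal/mol is the barrier, -40.2 kcal/mol the reaction energy. The saddle point has C4-C7 at 2.25 Å (bond order 0.29) and N1-C2 at 2.22 Å (bond order 0.29). On the mean the two forming bonds have come 28% of their way at the saddle point; the 277 steps of its class computed alike show a median of 26%, eight of ten between 23% and 29%: this step lies at the upper edge of that span, within a point of its end. These steps split at their median reaction energy, -44.4 kcal/mol: the more downhill half has its saddle points at a median of 25%, the other half at 28%: in this class the bonds have come less far at the saddle points of the more downhill steps; this step is of the less downhill half. Three classes, computed alike and ordered by their median reaction energies, each with that median and, behind it, the median of how far the bonds have come at its saddle points: this step's own class, 277 steps: -44.4 kcal/mol, 26%; 205 steps of the kind a concerted [3,3] rearrangement of an O-allylic thiono compound to the S-allylic thiolo compound: -11.7 kcal/mol, 42%; 49 steps of the kind a 1,5-shift of a silyl group between the two oxygens of a silyl enol ether of a 1,3-dicarbonyl compound: +0.7 kcal/mol, 50%. A next step of this step's class has 3 points to allow for around the class's median: eight of ten or more of its steps keep within that; less far the more downhill that next step is.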